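`FC(F)[CH2:9][OH:4].COC[CH:8]=[O:7]>>FC(F)[CH:9]=[O:4].COC[CH2:8][OH:7]`

`c1coc([CH2:9][OH:4])n1.COC[CH:8]=[O:7]>>c1coc([CH:9]=[O:4])n1.COC[CH2:8][OH:7]`

The pair shown is made of two reactions of a single class: from left to right as drawn, an uncatalysed transfer of two hydrogens from an alcohol to a carbonyl group each time.

Both reactions have one partner in common. On the left-hand side of each stands methoxyacetaldehyde, with C8 as its carbonyl carbon and O7 as its carbonyl oxygen, and on the right-hand side of each stands methoxyethanol. The second molecule on the left-hand side is a primary alcohol: C9 carries O4 and H9, and O4 carries H4. The second molecule on the right-hand side is an aldehyde, with C9 doubly bonded to O4. The right-hand side has two bonds that the left-hand side lacks, H9-C8 and H4-O7. Two bonds of the left-hand side are gone, H9-C9 and O4-H4. C9-O4 rises to a double bond, and C8-O7 drops to a single bond. These changes are the same in both reactions. The one group that differs is the group on C9: a difluoromethyl group in the difluoromethyl member, and a five-membered oxazole ring, joined through the ring carbon between its oxygen and nitrogen, in the oxazol-2-yl member. On each side of each reaction, this group is bonded directly to C9, an atom whose bonds change.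

Lower means further towards the negative; at 1.0 kcal/mol or less apart, two reaction energies are too close to call; the four numbers rest on the structures optimised in the gas phase; only the medium changes; the reaction energies stay electronic and at B3LYP-D3(BJ)/def2-SVP; for both members the reaction energy is taken between the separate, relaxed molecules of the two sides, right-hand side less left-hand side.

In the gas phase the reaction energy of the difluoromethyl member is 4.4 kcal/mol and that of the oxazol-2-yl member -3.0 kcal/mol; the difference comes to 7.4 kcal/mol, and the lower value belongs to the oxazol-2-yl member.

In a conductor-like polarizable continuum model of toluene, 5.6 kcal/mol is computed as the reaction energy of the difluoromethyl member, -2.9 kcal/mol as that of the oxazol-2-yl member; the two differ by 8.5 kcal/mol, with the oxazol-2-yl member the lower.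

Subtracting the difluoromethyl member's reaction energy from the oxazol-2-yl member's gives the energy of a formal exchange: the oxazol-2-yl member's reaction forwards, the difluoromethyl member's backwards.

On going from the gas phase to the conductor-like model of toluene the reaction energy of the difluoromethyl member shifts by +1.2 kcal/mol, the one of the oxazol-2-yl member by +0.1 kcal/mol; the difference between the two changes by 1.1 kcal/mol, from -7.4 kcal/mol to -8.5 kcal/mol.

From 215 reactions of this class 242 pairs were formed and counted: the median sizes are 0.5 kcal/mol for the shift of a reaction energy and 0.3 kcal/mol for the change of a difference; in eight pairs out of ten the change stays at 0.6 kcal/mol or less; 153 pairs can be ranked in the gas phase, and in the conductor-like model of toluene the ranking is unchanged in 146, reversed in none and lost, as too close, in 7; this pair is part of that count.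

For one more pair from the class, the difference in the gas phase serves as the estimate in the conductor-like model of toluene, to within 0.6 kcal/mol eight times out of ten; of the 153 ranked pairs the ranking survives in 146; single reaction energies are shifted more, but less than twice as much: 0.5 kcal/mol against 0.3 kcal/mol in the median; the counts compare one setting with the other and give no verdict on the continuum model.

Held against that rule, this pair's difference changes by 1.1 kcal/mol, outside the rule's 0.6 kcal/mol; the oxazol-2-yl member stays the lower member, in the gas phase and in the conductor-like model of toluene.

How often such an estimate holds was counted on some computed cases of the class; for further cases it may hold less often.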